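On the drawn reactant `CC(C)(C)[C@@H:5]([F:2])[CH2:6][SiH3:1]`, C5 carries the fluorine F2 and a tert-butyl group, and its neighbour C6 is a methylene carbon that carries the silyl group around Si1. As drawn, the whole step reads `CC(C)(C)[C@@H:5]([F:2])[CH2:6][SiH3:1]>>CC(C)(C)[CH:5]=[CH2:6].[F:2][SiH3:1]`. As drawn, from left to right, this step is a four-centre beta-elimination of a 2-substituted ethylsilane. Si1-F2 forms, and Si1-C6 and C5-F2 break. C6-C5 rises to a double bond.

The forecaster reasoned that fluorine leaving C5 would build positive charge on that carbon. It reasoned that the tert-butyl group and above all the silicon on C6 would ease that charge. The stretching of C5-F2 should then be the first motion of the path, with the fluorine drawn toward the silicon. The forecaster expected Si1-F2 to form with Si1-C6 still largely intact, and it expected Si1-C6 to snap only behind the transition state. The path should therefore run in two stages through one saddle point, fluorine transfer and then silicon release. The forecaster expected a central transition state, because the four reacting atoms would first have to be brought into shape. The forecaster thought that the lack of an outside nucleophile to activate silicon would keep the barrier up, and it thought that the help at C5 would moderate it.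

Now the calculation. Energies are given in electronic energy at B3LYP-D3(BJ)/def2-SVP in the gas phase, unless something else is named, and a barrier is counted from the minimum at the reactant end of the path. For the changing bonds, the bond orders are of Wiberg's kind, in the IAO basis and the charges are IAO charges.

Where does the transition state lie? The transition state lies at 49% of the stretch of the path in which the bonds change. The bonds to look at there are Si1-F2, Si1-C6 and C5-F2: at 49% of the stretch of the path in which the bonds change the electronic energy at B3LYP-D3(BJ)/def2-SVP in the gas phase is 32.2 kcal/mol above the minimum at the reactant end of the path, with Si1-F2 at 1.87 Å (bond order 0.35), Si1-C6 at 2.09 Å (0.55), C5-F2 at 1.97 Å (0.27). As for its position, the blind forecast that the transition state would be central holds: the three forming and breaking bonds have made 53% of their change in bond order at the transition state, on average: by that measure (under 40% early, over 60% late) it is central; where it lies on the way, in per cent of the stretch, is another measure. Over this saddle point the calculation finds a 29.6 kcal/mol barrier in electronic energy above the minimum at the reactant end of the path at ωB97M-V/def2-TZVP//B3LYP-D3(BJ)/def2-SVP in the gas phase. The path itself has a 32.2 kcal/mol barrier in electronic energy above the minimum at the reactant end of the path at B3LYP-D3(BJ)/def2-SVP in the gas phase. The blind forecast of 30.0 kcal/mol for the barrier in electronic energy above the minimum at the reactant end of the path at B3LYP-D3(BJ)/def2-SVP in the gas phase came out 2.2 kcal/mol too low.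

Do the bonds change together or one after the other? The blind forecast that C5-F2 would change before Si1-F2 along the path has the numbers leaning in its favour: they put C5-F2 ahead, though not by enough on every measure for a firm call. C5-F2 is further along than Si1-C6 at the transition state. Bond by bond, C5-F2 is half changed at 40% of the stretch of the path in which the bonds change; Si1-F2 is half changed at 50% of that stretch; and Si1-C6 is half changed at 55% of that stretch. On the shape of the path, the blind forecast that the path would run in two stages does not hold: the path has a single stage.

Look again at Si1-C6 and Si1-F2: at 98% of the stretch of the path in which the bonds change the electronic energy at B3LYP-D3(BJ)/def2-SVP in the gas phase is 8.6 kcal/mol above the minimum at the reactant end of the path, with Si1-F2 at 1.65 Å (bond order 0.66), Si1-C6 at 2.72 Å (0.09), C5-F2 at 2.40 Å (0.02). The point at 98% of that stretch is not the path's end: its energy stands 19.5 kcal/mol above the minimum at the product end of the path. The step as a whole has a reaction energy of -10.9 kcal/mol in electronic energy between the minima at the two ends of the path at B3LYP-D3(BJ)/def2-SVP in the gas phase.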